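`O=[C:7]=[CH:6]Br.FC(F)(F)c1cccc([CH:1]=[O:5])c1>>O=[C:7]1[C@H:6](Br)[C@@H:1](c2cccc(C(F)(F)F)c2)[O:5]1`

`O=[C:7]=[CH:6]Br.C1COC([CH:1]=[O:5])O1>>O=[C:7]1[C@H:6](Br)[C@@H:1](C2OCCO2)[O:5]1`

As drawn, from left to right, either reaction is a [2+2] cycloaddition of a ketene with a carbonyl compound to a beta-lactone.

The 3-(trifluoromethyl)phenyl member and the 1,3-dioxolan-2-yl member share one ketene and one set of reacting atoms. In the ketene, C7 stands between the ketene oxygen and C6, with a double bond on each side, and C6 carries a bromine and a hydrogen. The partner in each member is an aldehyde, in which C1 is double-bonded to O5 and carries one hydrogen. In both members two bonds form, C6-C1 and C7-O5. No bond breaks outright: C6-C7 drops to a single bond, and C1-O5 drops to a single bond.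

The members differ in one group, the one on C1, which is therefore an atom that takes up a new bond. In the 3-(trifluoromethyl)phenyl member this group is a benzene ring joined to C1 through one ring carbon, with the trifluoromethyl group meta to that carbon and thus further off from the reacting atoms. In the 1,3-dioxolan-2-yl member the group is a saturated ring of three carbons and two oxygens, joined to C1 through the ring carbon that lies between the two oxygens.

Each product holds a four-membered ring. Its atoms are O5, C7, C6 and C1, in that sequence. In the products C7 carries the carbonyl oxygen, C6 the bromine and a hydrogen, and C1 a hydrogen and the group of its member. C6 and C1 are stereocentres in each product, and the products are beta-lactones.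

Both members' barriers are counted from the separated molecules; all barriers here are electronic energies in the gas phase; one set of geometries, from B3LYP-D3(BJ)/def2-SVP, serves both levels; a gap is called only where it is larger than 1.0 kcal/mol.

The 3-(trifluoromethyl)phenyl member's barrier stands at 11.5 kcal/mol and the 1,3-dioxolan-2-yl member's at 11.3 kcal/mol at B3LYP-D3(BJ)/def2-SVP; at 0.2 kcal/mol apart the two are too close to call.

At ωB97M-V/def2-TZVP the calculation gives 18.2 kcal/mol for the 3-(trifluoromethyl)phenyl member and 15.7 kcal/mol for the 1,3-dioxolan-2-yl member, a gap of 2.5 kcal/mol with the 1,3-dioxolan-2-yl member as the lower.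

From B3LYP-D3(BJ)/def2-SVP to ωB97M-V/def2-TZVP the 3-(trifluoromethyl)phenyl member's barrier moves by +6.7 kcal/mol and the 1,3-dioxolan-2-yl member's by +4.4 kcal/mol; the gap between the two, counted as the 1,3-dioxolan-2-yl member's barrier less the 3-(trifluoromethyl)phenyl member's, changes from -0.2 kcal/mol to -2.5 kcal/mol, by 2.3 kcal/mol.

Among 461 counted pairs that 357 reactions of the class form, a single barrier moves by a median of 4.7 kcal/mol, the gap of a pair by a median of 0.7 kcal/mol, signs left aside; eight of ten gaps keep within 1.5 kcal/mol; where the gap is called at B3LYP-D3(BJ)/def2-SVP, in 338 pairs, the order holds at ωB97M-V/def2-TZVP in 306, turns in 4 and is too close to call in 28; this pair is among those counted.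

For a further pair of this class, the gap at B3LYP-D3(BJ)/def2-SVP stands for the gap at ωB97M-V/def2-TZVP, give or take 1.5 kcal/mol in eight cases of ten; a barrier by itself moves by 4.7 kcal/mol in the median, at least twice as far as a gap (0.7 kcal/mol); the 1.5 kcal/mol comes from the spread of the gaps' moves and holds nothing of the error of either level.

This pair's own move of the gap, 2.3 kcal/mol, lies beyond the 1.5 kcal/mol of eight in ten; the order of the two is too close to call at B3LYP-D3(BJ)/def2-SVP and called at ωB97M-V/def2-TZVP, with the 1,3-dioxolan-2-yl member the lower.

How often such an estimate holds was counted on some computed cases of the class; for further cases it may hold less often.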